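`O=C1CC[N+:9](=[CH2:3])[N-:5]1.CC(C)(C)[C:8]#[CH:4]>>CC(C)(C)[C:8]1=[CH:4][N:5]2C(=O)CC[N:9]2[CH2:3]1`

`O=C1CC[N+:9](=[CH2:3])[N-:5]1.C[Si](C)(C)[C:8]#[CH:4]>>C[Si](C)(C)[C:8]1=[CH:4][N:5]2C(=O)CC[N:9]2[CH2:3]1`

Taken from left to right as drawn, each of the two reactions is a 1,3-dipolar cycloaddition of an azomethine imine to an alkyne.

The same azomethine imine stands on the left of the tert-butyl member and the trimethylsilyl member alike: a five-membered ring made up of a carbonyl carbon, two methylene carbons and the bonded nitrogens N5 and N9. N9 carries the positive charge and a double bond to C3, a methylene carbon outside the ring, and N5 carries the negative charge. Its partner on the left is a terminal alkyne, with hydrogen on C4 and the varied group on C8. The right-hand side of each reaction is one uncharged product: two five-membered rings that share N5 and N9, the new ring running through C8, C4, N5, N9 and C3. Two bonds are new on the right: C3-C8 forms and N5-C4 forms. No bond breaks outright: C3-N9 drops to a single bond, and C8-C4 drops to a double bond. The one change from member to member is the group on C8, tert-butyl in one and trimethylsilyl in the other. On both sides of each reaction that group sits directly on C8, an atom whose bonds change.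

The four numbers rest on the structures optimised at B3LYP-D3(BJ)/def2-SVP; lower means further towards the negative; at 1.0 kcal/mol or less apart, two reaction energies are too close to call; the reaction energies compared are electronic ones, for the gas phase; both reaction energies are defined alike: the difference between the separate, relaxed molecules of the two sides, with the left-hand side subtracted.

At B3LYP-D3(BJ)/def2-SVP, -60.3 kcal/mol is computed as the reaction energy of the tert-butyl member, -56.1 kcal/mol as that of the trimethylsilyl member; the two differ by 4.2 kcal/mol, with the tert-butyl member the lower.

The tert-butyl member has a reaction energy of -50.6 kcal/mol at B3LYP-D3(BJ)/def2-TZVP, the trimethylsilyl member one of -46.6 kcal/mol; the two differ by 4.0 kcal/mol, with the tert-butyl member the lower.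

The difference, the trimethylsilyl member's reaction energy less the tert-butyl member's, is what a formal exchange would cost or give: the trimethylsilyl member's reaction forwards together with the tert-butyl member's backwards.

The tert-butyl member's reaction energy shifts by +9.7 kcal/mol between B3LYP-D3(BJ)/def2-SVP and B3LYP-D3(BJ)/def2-TZVP; the trimethylsilyl member's shifts by +9.5 kcal/mol; the difference between the two changes by 0.2 kcal/mol, from +4.2 kcal/mol to +4.0 kcal/mol.

In this class, where 263 pairs of 257 reactions are counted, by size, reaction energies shift by 9.1 kcal/mol in the median and differences change by 0.4 kcal/mol; eight in ten differences change by no more than 0.8 kcal/mol; a lower member is named at B3LYP-D3(BJ)/def2-SVP in 197 pairs; at B3LYP-D3(BJ)/def2-TZVP that member stays lower in 189, gives way in none, and the call is too close in 8; this pair was itself counted for the class.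

Looking ahead to the next pair of this class, no correction is applied: the difference at B3LYP-D3(BJ)/def2-SVP is taken over at B3LYP-D3(BJ)/def2-TZVP, and eight times out of ten that misses by 0.8 kcal/mol or less; the lower member stays the lower in 189 of 197 pairs that can be ranked; one reaction energy alone shifts by 9.1 kcal/mol in the median, at least double the 0.4 kcal/mol of a difference; agreement between the two settings is counted; the accuracy of either level is a separate matter.

Held against that rule, this pair's difference changes by 0.2 kcal/mol, within the rule's 0.8 kcal/mol; the ranking is the same both times: the tert-butyl member lies lower at B3LYP-D3(BJ)/def2-SVP and at B3LYP-D3(BJ)/def2-TZVP.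

How often such an estimate holds was counted on some computed cases of the class; for further cases it may hold less often.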